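`CO[C:5]1=[C:3](Cl)[CH2:9][O:7][C:8](=O)[CH2:4]1>>CO[C:5]([C:3](Cl)=[CH2:9])=[CH2:4].O=[C:8]=[O:7]`

`O=[C:8]1[CH2:4][C:5](C(F)F)=[C:3](Cl)[CH2:9][O:7]1>>O=[C:8]=[O:7].FC(F)[C:5](=[CH2:4])[C:3](Cl)=[CH2:9]`

The two reactions drawn here belong to one class: read from left to right, each is a retro-hetero-Diels-Alder loss of carbon dioxide from a 3,6-dihydro-2-pyranone to a diene.

Same in both: a six-membered ring holding a ring oxygen, a carbonyl carbon and one carbon-carbon double bond, with a chlorine on that double bond. Going round by labels: C5, C3, C9, O7, C8, C4, and back to C5. The double bond is C5-C3, the chlorine sits on C3, C9 and C4 are methylene carbons, and C8 carries the carbonyl oxygen, with O7 as its ring neighbour. Two bonds break in both reactions, C4-C8 and C9-O7, and no bond forms between atoms that were apart. These two breaks open the ring and take C8 and O7 out of it. In the same step C4-C5 rises to a double bond, C3-C9 rises to a double bond, C5-C3 drops to a single bond and O7-C8 rises to a double bond. Products: carbon dioxide, made of C8, O7 and the carbonyl oxygen, and an open-chain diene with C4 and C9 as its methylene ends and the chlorine still on C3. The changed group stands on C5: a methoxy group in the methoxy member, a difluoromethyl group in the difluoromethyl member. C5 keeps all its neighbours, its bonds to C4 and C3 switching order, and it is next to C4, which loses its bond to C8. The group stays on C5 in the diene.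

Each structure is the one optimised at B3LYP-D3(BJ)/def2-SVP, whatever the level of its energy; the two barriers have one kind of zero: the reactant at its lowest located minimum; no lower barrier is named where the two lie within 1.0 kcal/mol; the barriers are told in electronic energy, in the gas phase.

At B3LYP-D3(BJ)/def2-SVP the calculation gives 32.5 kcal/mol for the methoxy member and 46.0 kcal/mol for the difluoromethyl member: the two lie 13.5 kcal/mol apart, and the methoxy member has the lower barrier.

For the methoxy member the barrier at B3LYP-D3(BJ)/def2-TZVP is 28.6 kcal/mol, for the difluoromethyl member it is 43.5 kcal/mol; between the two lies a gap of 14.9 kcal/mol, the methoxy member being the lower.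

Between B3LYP-D3(BJ)/def2-SVP and B3LYP-D3(BJ)/def2-TZVP the two barriers move by -3.9 kcal/mol (the methoxy member) and -2.5 kcal/mol (the difluoromethyl member); the gap between the two, counted as the difluoromethyl member's barrier less the methoxy member's, changes from +13.5 kcal/mol to +14.9 kcal/mol, by 1.4 kcal/mol.

Among 387 counted pairs that 306 reactions of the class form, a gap moves by 0.4 kcal/mol in the median where a barrier moves by 3.0 kcal/mol (sizes alone), and by 0.8 kcal/mol or less in eight pairs of ten; where the gap is called at B3LYP-D3(BJ)/def2-SVP, in 267 pairs, the order holds at B3LYP-D3(BJ)/def2-TZVP in 244, turns in none and is too close to call in 23; the count holds this pair too.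

For a further pair of this class, the gap at B3LYP-D3(BJ)/def2-TZVP is usually found within 0.8 kcal/mol of the gap at B3LYP-D3(BJ)/def2-SVP; against a gap's 0.4 kcal/mol, a barrier's own median move is 3.0 kcal/mol: twice as much or more; how true either level is lies outside these numbers.

This pair's gap moves by 1.4 kcal/mol, beyond the 0.8 kcal/mol that eight of ten keep; the methoxy member has the lower barrier at B3LYP-D3(BJ)/def2-SVP and at B3LYP-D3(BJ)/def2-TZVP alike: the order holds.

How often such an estimate holds was counted on some computed cases of the class; for further cases it may hold less often.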